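Take nothing on trust except the drawing, and start at the reactant end of the path, where every bond stands as drawn: `C[C:4]1(C)[O:2][CH:6]=[C:8]1c1ccncc1>>C[C:4](C)=[C:8](c1ccncc1)[CH:6]=[O:2]`. What does the drawing show? The reactant holds a four-membered ring of one oxygen and three carbons. O2 is joined to C4 and to C6, C6 is joined to C8 by a double bond, and C8 closes the ring back to C4 by a single bond. C4 bears two methyl groups. C6 bears one hydrogen. C8 bears a pyridine ring, attached through the ring carbon opposite the nitrogen. Both sides of the arrow hold the same atoms; nothing enters and nothing leaves.

The step drawn here, read from left to right, is a four-electron ring opening of a 2H-oxete.

Now compare the two sides bond by bond. O2-C4 breaks. O2-C6 rises to a double bond. C8-C4 rises to a double bond. C6-C8 drops to a single bond. In the product, C6 and O2 make up an aldehyde group, and the double bond between C4 and C8 has the two methyl groups at one carbon, the pyridine ring and the aldehyde group at the other. The pyridine ring is drawn alike on both sides. That much is drawing; the rest needs a calculation.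

Throughout, energies are given in electronic energy at B3LYP-D3(BJ)/def2-SVP in the gas phase and a barrier is counted from the minimum at the reactant end of the path, unless something else is named. Likewise, the bond orders are of Wiberg's kind, in the IAO basis.

What length and bond order does O2-C4 have partway up the climb? 24% of the way along the stretch of the path in which the bonds change, the electronic energy at B3LYP-D3(BJ)/def2-SVP in the gas phase lies 16.8 kcal/mol above the minimum at the reactant end of the path; O2-C4 measures 1.79 Å (bond order 0.71).

Where does the transition state lie? The transition state lies at 62% of the stretch of the path in which the bonds change.

How high does it stand? The calculation finds a 23.9 kcal/mol barrier above the minimum at the reactant end of the path, in electronic energy at B3LYP-D3(BJ)/def2-SVP in the gas phase. A second level gives a 27.6 kcal/mol barrier above the minimum at the reactant end of the path, in electronic energy at ωB97M-V/def2-TZVP//B3LYP-D3(BJ)/def2-SVP in the gas phase.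

How far has the bond change come at that point? Judged by how far the bond change has come at the transition state, 60% (under 40% early, over 60% late), the transition state is central; the per cent of the stretch says where it lies on the way, which is another measure. The path has a single stage.

What remains of O2-C4 beyond the saddle point? 72% of the way along the stretch of the path in which the bonds change, the electronic energy at B3LYP-D3(BJ)/def2-SVP in the gas phase lies 23.3 kcal/mol above the minimum at the reactant end of the path; O2-C4 measures 2.18 Å (bond order 0.29).

The path goes on beyond the point at 72% of that stretch: the energy there is still 41.6 kcal/mol above the minimum at the product end of the path. The calculation gives a reaction energy of -18.3 kcal/mol between the minima at the two ends of the path, in electronic energy at B3LYP-D3(BJ)/def2-SVP in the gas phase.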